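The bonds to settle stand in the drawing itself: `Br/[CH:1]=[CH:2]/[CH:3]=[CH2:7].FC(F)[CH:4]=[O:9]>>FC(F)[C@@H:4]1[CH2:7][CH:3]=[CH:2][C@H:1](Br)[O:9]1`. C7-C4 forms, and C1-O9 forms. C4-O9 drops to a single bond, C7-C3 drops to a single bond, C2-C1 drops to a single bond, and C3-C2 rises to a double bond. The product has a ring of six atoms, running through C4, C7, C3, C2, C1 and O9, with the bromine on C1 and the difluoromethyl group on C4. As drawn, from left to right, this step is a hetero-Diels-Alder reaction of a diene with a heterodienophile.

A sceptic wants to know what lies behind any number attached to this step. Where were the structures found? The saddle point and the minima on both sides were optimised at B3LYP-D3(BJ)/def2-SVP, and every other level named below is a single point on those geometries. At the saddle point the reacting atoms form a ring of six atoms, and its shape is endo. What remains open? How high does the saddle point stand above the separated molecules at that level? What does each other level report for this one saddle point, and by how much does each differ from the geometry's own level? One convention has to be in place before any energy: here the level is B3LYP-D3(BJ)/def2-SVP in the gas phase, energies are told in electronic energy and a barrier is measured from the separated molecules, save where something else is named.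

Start at home: the step has a barrier of 12.4 kcal/mol in electronic energy above the separated molecules at B3LYP-D3(BJ)/def2-SVP in the gas phase. The first single point returns a barrier of 14.4 kcal/mol in electronic energy above the separated molecules at M06-2X/6-31G(d)//B3LYP-D3(BJ)/def2-SVP in the gas phase. The next keeps that method, takes another basis set, and returns a barrier of 18.3 kcal/mol in electronic energy above the separated molecules at M06-2X/def2-TZVP//B3LYP-D3(BJ)/def2-SVP in the gas phase. Two levels remain to be asked. One of them reports a barrier of 13.7 kcal/mol in electronic energy above the separated molecules at PBE0-D3(BJ)/def2-TZVP//B3LYP-D3(BJ)/def2-SVP in the gas phase. The other reports a barrier of 19.9 kcal/mol in electronic energy above the separated molecules at ωB97X-D/def2-TZVP//B3LYP-D3(BJ)/def2-SVP in the gas phase.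

The two ends of the step are a separate question: what energy lies between reactants and product? The geometry's own level has a -37.6 kcal/mol reaction energy in electronic energy between the separate, relaxed molecules of the two sides at B3LYP-D3(BJ)/def2-SVP in the gas phase. The single points, in the same sequence, begin with a -43.7 kcal/mol reaction energy in electronic energy between the separate, relaxed molecules of the two sides at M06-2X/6-31G(d)//B3LYP-D3(BJ)/def2-SVP in the gas phase. With the other basis set the calculation has a -36.5 kcal/mol reaction energy in electronic energy between the separate, relaxed molecules of the two sides at M06-2X/def2-TZVP//B3LYP-D3(BJ)/def2-SVP in the gas phase. The third single point brings a -38.2 kcal/mol reaction energy in electronic energy between the separate, relaxed molecules of the two sides at PBE0-D3(BJ)/def2-TZVP//B3LYP-D3(BJ)/def2-SVP in the gas phase. The fourth brings a -33.2 kcal/mol reaction energy in electronic energy between the separate, relaxed molecules of the two sides at ωB97X-D/def2-TZVP//B3LYP-D3(BJ)/def2-SVP in the gas phase.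

Back to the barrier, then: how large is each difference from home, and in which direction? For the first single point, set against B3LYP-D3(BJ)/def2-SVP, M06-2X/6-31G(d)//B3LYP-D3(BJ)/def2-SVP raises the barrier, counted from the separated molecules, by 2.0 kcal/mol; both barriers are in electronic energy in the gas phase. With the other basis set, set against B3LYP-D3(BJ)/def2-SVP, M06-2X/def2-TZVP//B3LYP-D3(BJ)/def2-SVP raises the barrier, counted from the separated molecules, by 5.9 kcal/mol; both barriers are in electronic energy in the gas phase. For the third, set against B3LYP-D3(BJ)/def2-SVP, PBE0-D3(BJ)/def2-TZVP//B3LYP-D3(BJ)/def2-SVP raises the barrier, counted from the separated molecules, by 1.3 kcal/mol; both barriers are in electronic energy in the gas phase. For the fourth, set against B3LYP-D3(BJ)/def2-SVP, ωB97X-D/def2-TZVP//B3LYP-D3(BJ)/def2-SVP raises the barrier, counted from the separated molecules, by 7.5 kcal/mol; both barriers are in electronic energy in the gas phase.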